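Reading the groups off the drawing, this is the step: `CC(C)(C)[C:1]#[N+:9][CH-:4]/[C:6](C)=[N:7]/C>>CC(C)(C)[c:1]1[n:7](C)[c:6](C)[cH:4][n:9]1`. As drawn, from left to right, this step is a ring closure of a C-imidoyl nitrile ylide to an imidazole. In the ylide, C1 carries a tert-butyl group and is joined to N9 by a triple bond. N9 bears the formal plus charge, and its other neighbour, C4, bears the formal minus charge and one hydrogen. C4 is bonded to C6, which carries a methyl group and is double-bonded to N7, and N7 has a methyl group of its own. The open chain has its two ends at C1 and N7, with N9, C4 and C6 between them. C1-N7 forms, and this new bond closes a five-membered ring. C6-N7 drops to a single bond. C4-C6 rises to a double bond. C1-N9 drops from a triple to a double bond. Both formal charges are gone in the imidazole, which is neutral as drawn. There, N7 has three carbon neighbours, namely C1, C6 and its methyl group, while N9 has two, C1 and C4, and bears no substituent. Every structure stays as optimised in the gas phase; a solvent model changes the energy alone; the barriers told here are electronic energies, all at B3LYP-D3(BJ)/def2-SVP; barriers are heights above the reactant at its lowest located minimum. For this step the calculation gives a barrier of 1.1 kcal/mol in the gas phase and of 1.5 kcal/mol in a conductor-like polarizable continuum model of toluene, and the shift is +0.4 kcal/mol. Among the steps counted for the class, 64 in all, a median shift of +0.5 kcal/mol is found, and a span of +0.2 kcal/mol to +0.8 kcal/mol for eight of ten; this step, itself counted, lies within that span. If a further step of this class is in question, the estimate of the barrier in the conductor-like model of toluene is the value in the gas phase plus 0.5 kcal/mol; that estimate has a margin of 0.3 kcal/mol, the span's greatest distance from the median; the margin is as wide as the shift scatters in the class and says nothing of a model's accuracy; at 0.3 kcal/mol the margin is over half of the median's 0.5 kcal/mol: the rule says which way the barrier shifts rather than how far. This step's barrier by the rule is 1.1 kcal/mol plus 0.5 kcal/mol, which is 1.6 kcal/mol; the barrier computed in the conductor-like model of toluene is 1.5 kcal/mol; the gap, 0.1 kcal/mol, lies inside the margin; without the 0.5 kcal/mol of the rule the gap is 0.4 kcal/mol.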